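Which bonds have to be made and broken in `C[C@@H:8]1[O:7][C:5](=O)[CH2:4][CH:6]=[C:2]1c1cccc(C#N)c1>>C/[CH:8]=[C:2](/c1cccc(C#N)c1)[CH:6]=[CH2:4].O=[C:5]=[O:7]`, and what barrier does this step have?

As drawn, from left to right, this step is a retro-hetero-Diels-Alder loss of carbon dioxide from a 3,6-dihydro-2-pyranone to a diene.

C4-C5 and C8-O7 have to break. The step joins no pair of atoms that stands apart in the reactant: what it makes is double bonds out of single bonds already there.

The reactant is a six-membered ring of C2, C6, C4, C5, O7 and C8. C5 is the carbonyl carbon of the ester group: it carries a doubly bonded oxygen outside the ring and is singly bonded to the ring oxygen O7 and to C4. C4 is a methylene carbon that joins C5 to C6. C6 bears one hydrogen and is doubly bonded to C2. C2 bears no hydrogen; it carries a phenyl ring with a cyano group meta to the point of attachment. C8 stands between C2 and O7, bears a methyl group and one hydrogen, and is the one stereocentre of the reactant.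

O7-C5 rises to a double bond, and C5 with its two oxygens makes up carbon dioxide, `O=C=O`. Along the carbon chain, C4-C6 rises to a double bond, C6-C2 drops to a single bond, and C2-C8 rises to a double bond. The other product is the open-chain diene `[CH2:4]=[CH:6]/[C:2](=[CH:8]\C)c1cccc(C#N)c1`: C4 is now a terminal methylene carbon, and C8 is an alkene carbon with its methyl group drawn trans to the phenyl ring. The phenyl ring and the cyano group change no bond.

Barriers from the reactant at its lowest located minimum, in electronic energy, in the gas phase, on geometries optimised at B3LYP-D3(BJ)/def2-SVP.

44.5 kcal/mol at B3LYP-D3(BJ)/def2-SVP, 41.6 kcal/mol at B3LYP-D3(BJ)/def2-TZVP: this step's barrier moves by -2.9 kcal/mol between the two.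

Of its class 476 steps are computed alike: for them that move has a median of -2.9 kcal/mol, and eight of ten lie between -3.5 kcal/mol and -2.3 kcal/mol: this step lies inside that span.

What to allow for on a next step of this class computed alike: 0.6 kcal/mol around the barrier at B3LYP-D3(BJ)/def2-SVP with the class's median added, as in eight of ten or more of these steps.

On this step itself 44.5 kcal/mol with the median added gives 41.6 kcal/mol, 0.0 kcal/mol from the 41.6 kcal/mol at B3LYP-D3(BJ)/def2-TZVP: within that allowance. On the same geometries the more reliable ωB97M-V/def2-TZVP gives this step a barrier of 50.4 kcal/mol.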